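Here is the step on the board: `Fc1c(F)c(F)c([C:9]#[N+:4][CH-:1][C:7](C(F)(F)F)=[O:8])c(F)c1F>>Fc1c(F)c(F)c(-[c:9]2[o:8][c:7](C(F)(F)F)[cH:1][n:4]2)c(F)c1F`. One bond has to be made, C9-O8, and the drawing marks none that has to break. Now let us read the neighbours of that bond as drawn. C9-N4 carries three bond lines on the left and is a ring bond on the right. C7-O8 is a double bond on the left and a ring bond on the right. C1-C7 joins the anionic carbon C1 to the carbonyl carbon C7 on the left and stands in the ring on the right. The pentafluorophenyl group stays on C9, and the trifluoromethyl group stays on C7. The product holds a five-membered ring with one oxygen and one nitrogen.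

The step drawn here, read from left to right, is a ring closure of a C-acyl nitrile ylide to an oxazole.

We have three questions for the board. How high is the saddle point between these two ends? What happens to that number as we change the kind of energy? From where do we count it?

To begin, we fix our convention: the level is ωB97M-V/def2-TZVP//B3LYP-D3(BJ)/def2-SVP in the gas phase, the energies are given in electronic energy and a barrier is counted from the reactant at its lowest located minimum, unless something else is named. The calculation finds a 0.8 kcal/mol barrier above the reactant at its lowest located minimum, in electronic energy at ωB97M-V/def2-TZVP//B3LYP-D3(BJ)/def2-SVP in the gas phase.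

With zero-point energy in the count, we have a 0.7 kcal/mol barrier above the reactant at its lowest located minimum, in electronic energy with zero-point energy at ωB97M-V/def2-TZVP//B3LYP-D3(BJ)/def2-SVP in the gas phase. Moving on to enthalpy, we reach a 0.1 kcal/mol barrier above the reactant at its lowest located minimum, in enthalpy at ωB97M-V/def2-TZVP//B3LYP-D3(BJ)/def2-SVP in the gas phase. Free energy comes next, with a 1.8 kcal/mol barrier above the reactant at its lowest located minimum, in free energy (harmonic, 1 atm) at ωB97M-V/def2-TZVP//B3LYP-D3(BJ)/def2-SVP in the gas phase. At B3LYP-D3(BJ)/def2-SVP in the gas phase, free energy (harmonic, 1 atm) in place of electronic energy moves the barrier, counted from the reactant at its lowest located minimum, by 1.0 kcal/mol: the two values count as about the same. With the low modes treated separately, we write down a 1.4 kcal/mol barrier above the reactant at its lowest located minimum, in free energy (low modes after Grimme, 1 atm) at ωB97M-V/def2-TZVP//B3LYP-D3(BJ)/def2-SVP in the gas phase.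

A standard state is the reference condition, a fixed pressure for a gas or a fixed concentration for a dissolved species, to which a free energy is referred. On the concentration scale, we write a 1.8 kcal/mol barrier above the reactant at its lowest located minimum, in free energy (harmonic, 1 M) at ωB97M-V/def2-TZVP//B3LYP-D3(BJ)/def2-SVP in the gas phase. The low-mode treatment on that scale brings a 1.4 kcal/mol barrier above the reactant at its lowest located minimum, in free energy (low modes after Grimme, 1 M) at ωB97M-V/def2-TZVP//B3LYP-D3(BJ)/def2-SVP in the gas phase.

Now the zero of the count. The left side holds one molecule, so we have no two partners to separate and no complex to count from. The minimum at the reactant end of the path is a starting point of its own. The calculation places the saddle point at a 0.8 kcal/mol barrier above the minimum at the reactant end of the path, in electronic energy at ωB97M-V/def2-TZVP//B3LYP-D3(BJ)/def2-SVP in the gas phase.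

Where does the step lead? The oxazole end lies at a reaction energy of -46.3 kcal/mol between the minima at the two ends of the path, in electronic energy at ωB97M-V/def2-TZVP//B3LYP-D3(BJ)/def2-SVP in the gas phase. The path also shows a reaction energy of -37.6 kcal/mol between the minima at the two ends of the path, in electronic energy at B3LYP-D3(BJ)/def2-SVP in the gas phase.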